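`COC(=O)[c:9]1[n:8][cH:1][cH:6][n:4][n:5]1.CS[CH:2]=[CH2:3]`

What happens to the bonds when this ester-bearing azine takes up this sulfur-bearing alkene?

Start from the drawing, where an ester group sits on C9 of the ring and a methylthio group on C2 of the alkene: `COC(=O)[c:9]1[n:8][cH:1][cH:6][n:4][n:5]1.CS[CH:2]=[CH2:3]>>COC(=O)[C@:9]12[N:8]=[CH:1][C@H:6]([N:4]=[N:5]1)[C@H:2](SC)[CH2:3]2`. As drawn, from left to right, this step is a Diels-Alder reaction of an azine with an alkene or allene.

The left side holds two molecules. One is a six-membered ring of three nitrogens and three carbons, and its ester is a methyl ester. The reacting ring atoms are C9 and C6, three bonds apart round the ring in either direction, and C6 carries a hydrogen. The other molecule is an alkene whose second reacting atom, C3, is a methylene end.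

The right side holds one molecule, a bicycle with C9 and C6 as its bridgeheads. Two bonds are new: C9-C3 joins the ester-bearing carbon to the methylene end, and C6-C2 joins the hydrogen-bearing ring carbon to the sulfur-bearing carbon. No link between two atoms is gone, but C3-C2 drops to a single bond. Of the six bonds of the azine ring, the right side draws N8-C1 and N5-N4 as double bonds, and C9-N8, C9-N5, N4-C6 and C1-C6 as single bonds. The product is drawn with C9, C6 and C2 as stereocentres, each in a set configuration.

The class is one in which two molecules become one; each reaction energy is the difference between the separate, relaxed molecules of the two sides: what the product side has, less what the reactant side has; everything here is at B3LYP-D3(BJ)/def2-SVP in the gas phase, the geometries and harmonic frequencies too; each species counts as an ideal gas at 1 atm, 298.15 K. In electronic energy the reaction energy is -15.6 kcal/mol, in free energy 2.6 kcal/mol: this step's correction comes to +18.2 kcal/mol. Two molecules end as one, so free motion has turned into vibration: the entropy term alone comes to +15.5 kcal/mol; the rest of the correction, +2.7 kcal/mol, is zero-point energy and thermal enthalpy. Leaving the class aside and counting all 22,021 computed steps in which two molecules become one, none larger than 28 non-hydrogen atoms, +18.1 kcal/mol is the median correction, and from +16.1 kcal/mol to +19.7 kcal/mol lie four in five; a step of an unknown class can go by this: add 18.1 kcal/mol to its electronic reaction energy, give or take 2.0 kcal/mol. That margin comes from the classes counted, most of them cycloadditions, and does not hold for every class: many steps that join two molecules add only about 15 kcal/mol. Within the class, over 586 counted steps, the correction has its median at +18.7 kcal/mol; +17.4 kcal/mol to +20.2 kcal/mol holds four of five; the step told here stands inside that range. For a further step of the class: add 18.7 kcal/mol to its electronic reaction energy to obtain the one in free energy; margin 1.5 kcal/mol (how far that range reaches from its median); neither margin says how accurate a reaction energy is at this level: each measures the spread of the correction. This step by the coarser rule: 2.5 kcal/mol, against 2.6 kcal/mol from the calculation, a gap of 0.1 kcal/mol, inside that rule's margin of 2.0 kcal/mol. By the class's median, -15.6 kcal/mol plus 18.7 kcal/mol, the estimate for this step is 3.1 kcal/mol: a gap of 0.5 kcal/mol to the computed 2.6 kcal/mol, inside the class's margin of 1.5 kcal/mol; the nearer estimate is the coarser one. For steps of this kind the more reliable ωB97M-V/def2-TZVP puts the electronic reaction energy about 4 kcal/mol lower than B3LYP-D3(BJ)/def2-SVP does, which would make it about -20 kcal/mol for this step. In free energy that makes about -1 kcal/mol, too near zero to call uphill or downhill.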